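The allyl member: `C/[N:5]=[N+:4](\C)[N-:2]C(=O)C(F)(F)F.C=CC[CH:1]=[CH2:3]>>C=CC[C@H:1]1[N:2](C(=O)C(F)(F)F)[N:4](C)[N:5](C)[CH2:3]1`

The cyclopropyl member: `C/[N:5]=[N+:4](\C)[N-:2]C(=O)C(F)(F)F.C1CC1[CH:1]=[CH2:3]>>C[N:5]1[N:4](C)[N:2](C(=O)C(F)(F)F)[C@@H:1](C2CC2)[CH2:3]1`

Taken from left to right as drawn, the one reaction is a 1,3-dipolar cycloaddition of an azimine to an alkene and so is the other.

One group is changed between the two reactions: the allyl member has an allyl group on C1, and the cyclopropyl member has a cyclopropyl group on that carbon. On the left-hand side of each reaction stand two molecules. Both members share the azimine: a chain of three nitrogens, N5, N4 and N2, with a methyl group on N5, a methyl group on N4 and a trifluoroacetyl group on N2. N5 and N4 are joined by a double bond, N4 carries a formal positive charge and N2 a formal negative charge. The alkene partner has a double bond between C1 and C3, with C3 as a methylene end. In the allyl member that partner is a five-carbon chain with a double bond at each end; in the cyclopropyl member it is a three-membered carbon ring carrying a vinyl group. On the right-hand side of each reaction stands a single molecule with a five-membered ring, running C1, N2, N4, N5, C3. The right-hand side has two bonds that the left-hand side has not: N5-C3 forms and N2-C1 forms. N5-N4 drops to a single bond, C3-C1 drops to a single bond, and the formal charges are gone. The changed group sits directly on C1, an atom whose bonds change, on both sides of both reactions; on the right-hand side C1 is a ring carbon bonded to N2 and C3.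

Reactants and products keep their gas-phase structures, and the solvent model is applied to these in a single-point calculation; which member has the lower, that is the more negative, reaction energy is said only for differences above 1.0 kcal/mol; right-hand side less left-hand side, taken between the separate, relaxed molecules of the two sides: that is either member's reaction energy; neither the kind of energy nor the level changes: each number is an electronic reaction energy at B3LYP-D3(BJ)/def2-SVP.

The reaction energies in the gas phase are -44.1 kcal/mol (the allyl member) and -47.2 kcal/mol (the cyclopropyl member): a difference of 3.1 kcal/mol, and the cyclopropyl member lies lower.

In a conductor-like polarizable continuum model of toluene the allyl member shows a reaction energy of -40.6 kcal/mol, the cyclopropyl member one of -43.5 kcal/mol; the cyclopropyl member's reaction energy is the lower of the two, by 2.9 kcal/mol.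

Subtracting the allyl member's reaction energy from the cyclopropyl member's gives the energy of a formal exchange: the cyclopropyl member's reaction forwards, the allyl member's backwards.

On going from the gas phase to the conductor-like model of toluene the reaction energy of the allyl member shifts by +3.5 kcal/mol, the one of the cyclopropyl member by +3.7 kcal/mol; the difference between the two changes by 0.2 kcal/mol, from -3.1 kcal/mol to -2.9 kcal/mol.

The count for this class covers 289 pairs built from 214 reactions: 0.5 kcal/mol is the median size of a difference's change, 3.3 kcal/mol that of a reaction energy's shift; in eight pairs out of ten the change is 0.9 kcal/mol or less; 224 pairs can be ranked in the gas phase, and in the conductor-like model of toluene the ranking is unchanged in 207, reversed in none and lost, as too close, in 17; that count includes this pair.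

For one more pair from the class, the difference in the conductor-like model of toluene can be put equal to the one in the gas phase, a rule that is off by 0.9 kcal/mol or less eight times out of ten; the ranking is kept in 207 of 224 ranked pairs; for a single reaction energy the median shift is 3.3 kcal/mol, two times the difference's 0.5 kcal/mol or more; what is measured is the change of medium, not the error of the continuum model.

Carried over unchanged, this pair's difference would be off by 0.2 kcal/mol, within the 0.9 kcal/mol allowed; the cyclopropyl member stays the lower member, in the gas phase and in the conductor-like model of toluene.

How often such an estimate holds was counted on some computed cases of the class; for further cases it may hold less often.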